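`Cc1ccc([N:1]=[N+:8]=[N-:2])cc1.C/[CH:6]=[CH:3]\OC(F)(F)F`

Exam question: how high is the barrier of this step, and which number does the word barrier name?

On the azide, N1 carries an aryl ring with a methyl group at its para position, and N2 is the free terminal nitrogen. On the alkene, C3 carries the trifluoromethoxy group and C6 a methyl group, and the two stand cis. The step as drawn is `Cc1ccc([N:1]=[N+:8]=[N-:2])cc1.C/[CH:6]=[CH:3]\OC(F)(F)F>>Cc1ccc([N:1]2[N:8]=[N:2][C@@H:6](C)[C@H:3]2OC(F)(F)F)cc1`. As drawn, from left to right, this step is a 1,3-dipolar cycloaddition of an azide to an alkene. N1-C3 and N2-C6 form, and C3-C6 and N1-N8 each drop to a single bond. The product carries a five-membered ring.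

The forecaster reasoned that the oxygen on C3 would donate into the alkene. It reasoned that the trifluoromethyl group would pull density back out of the oxygen lone pairs. The forecaster thought that the aryl ring on N1 would lower the acceptor orbital of the azide only modestly. A substituent on each alkene carbon was expected to add a cost at the transition state. The barrier should therefore lie above that of a strongly activated enol ether. The forecaster argued that the step would trade one carbon-carbon pi bond and one azide pi bond for two strong sigma bonds to nitrogen. It expected a clearly exothermic step despite the cost of the new ring.

The level is ωB97M-V/def2-TZVP//B3LYP-D3(BJ)/def2-SVP in the gas phase, the energies are given in electronic energy and a barrier is counted from the separated molecules, unless something else is named. The saddle point stands at a barrier of 20.9 kcal/mol at ωB97M-V/def2-TZVP//B3LYP-D3(BJ)/def2-SVP in the gas phase, in electronic energy, above the separated molecules. On the height of that point, the blind forecast of 22.0 kcal/mol for the barrier in electronic energy above the separated molecules at ωB97M-V/def2-TZVP//B3LYP-D3(BJ)/def2-SVP in the gas phase proved 1.1 kcal/mol too high, which counts as a hit.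

Zero-point energy is the next term, and the climb comes out as a barrier of 21.6 kcal/mol at ωB97M-V/def2-TZVP//B3LYP-D3(BJ)/def2-SVP in the gas phase, in electronic energy with zero-point energy, above the separated molecules. At B3LYP-D3(BJ)/def2-SVP in the gas phase, electronic energy with zero-point energy in place of electronic energy moves the barrier, counted from the separated molecules, by 0.7 kcal/mol: the two values count as about the same. Enthalpy follows, with a barrier of 21.2 kcal/mol at ωB97M-V/def2-TZVP//B3LYP-D3(BJ)/def2-SVP in the gas phase, in enthalpy, above the separated molecules. At B3LYP-D3(BJ)/def2-SVP in the gas phase, enthalpy in place of electronic energy moves the barrier, counted from the separated molecules, by 0.3 kcal/mol: the two values count as about the same. The harmonic treatment then yields a barrier of 33.9 kcal/mol at ωB97M-V/def2-TZVP//B3LYP-D3(BJ)/def2-SVP in the gas phase, in free energy (harmonic, 1 atm), above the separated molecules. At B3LYP-D3(BJ)/def2-SVP in the gas phase, free energy (harmonic, 1 atm) in place of electronic energy raises the barrier, counted from the separated molecules, by 13.0 kcal/mol. Treating the low modes separately yields a barrier of 35.6 kcal/mol at ωB97M-V/def2-TZVP//B3LYP-D3(BJ)/def2-SVP in the gas phase, in free energy (low modes after Grimme, 1 atm), above the separated molecules.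

The standard state of a free energy for dissolved molecules is the reference of unit molar concentration for each species. On that reference, the harmonic treatment yields a barrier of 32.0 kcal/mol at ωB97M-V/def2-TZVP//B3LYP-D3(BJ)/def2-SVP in the gas phase, in free energy (harmonic, 1 M), above the separated molecules. The low-mode treatment yields a barrier of 33.7 kcal/mol at ωB97M-V/def2-TZVP//B3LYP-D3(BJ)/def2-SVP in the gas phase, in free energy (low modes after Grimme, 1 M), above the separated molecules. At B3LYP-D3(BJ)/def2-SVP in the gas phase, free energy (low modes after Grimme, 1 M) in place of electronic energy raises the barrier, counted from the separated molecules, by 12.8 kcal/mol.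

That leaves the place where the step leads. The path ends with a reaction energy of -28.0 kcal/mol at ωB97M-V/def2-TZVP//B3LYP-D3(BJ)/def2-SVP in the gas phase, in electronic energy, between the minima at the two ends of the path. The geometry method gives a reaction energy of -22.6 kcal/mol at B3LYP-D3(BJ)/def2-SVP in the gas phase, in electronic energy, between the minima at the two ends of the path. The step delivers a reaction energy of -33.1 kcal/mol at ωB97M-V/def2-TZVP//B3LYP-D3(BJ)/def2-SVP in the gas phase, in electronic energy, between the separate, relaxed molecules of the two sides. The blind forecast of -30.0 kcal/mol for the reaction energy in electronic energy between the separate, relaxed molecules of the two sides at ωB97M-V/def2-TZVP//B3LYP-D3(BJ)/def2-SVP in the gas phase proved 3.1 kcal/mol too high.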